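Which groups sit on or next to the reacting atoms of the step drawn as `O=c1o[cH:7][cH:2][cH:4][cH:1]1.C[C:5](CO)=[CH2:3]>>C[C@@:5]1(CO)[C@@H:1]2C(=O)O[C@@H:7]([CH:2]=[CH:4]2)[CH2:3]1`?

The step drawn here, read from left to right, is a Diels-Alder reaction of a 2-pyrone with an alkene.

The pyrone `O=c1[cH:1][cH:4][cH:2][cH:7]o1` is a six-membered lactone ring. C1 bears one hydrogen and stands next to the carbonyl carbon of the lactone. C7 bears one hydrogen and is bonded to the ring oxygen. C4 and C2 lie between these two atoms. In the alkene `[CH2:3]=[C:5](C)CO`, C5 carries a methyl group and a hydroxymethyl group, and C3 is a methylene end.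

Which bonds change, and between which atoms? C1-C5 forms, and C7-C3 forms. C4-C2 rises to a double bond. C1-C4 drops to a single bond, C2-C7 drops to a single bond, and C5-C3 drops to a single bond.

What is new in the product `C[C@:5]1(CO)[CH2:3][C@@H:7]2[CH:2]=[CH:4][C@H:1]1C(=O)O2`? A six-membered carbon ring runs through C1, C4, C2, C7, C3 and C5, and the lactone links C1 to C7 across it. C1 now bears C5, C7 bears C3, and C5 is a quaternary carbon.

Gas phase, electronic energies, barriers from the separated molecules; the geometries come from B3LYP-D3(BJ)/def2-SVP. At B3LYP-D3(BJ)/def2-SVP this step's barrier is 11.5 kcal/mol, at B3LYP-D3(BJ)/def2-TZVP 17.4 kcal/mol: a move by +5.9 kcal/mol. The 180 steps of its class computed alike show +4.8 kcal/mol in the median for that change, eight of ten between +4.0 kcal/mol and +6.1 kcal/mol: this step lies inside that span. Add the class's median to a barrier at B3LYP-D3(BJ)/def2-SVP: in eight of ten or more of these steps the sum lay within 1.3 kcal/mol of the barrier at B3LYP-D3(BJ)/def2-TZVP; on a next step of the class allow for as much. Left as it stands, this step's 11.5 kcal/mol at B3LYP-D3(BJ)/def2-SVP lies 5.9 kcal/mol from its barrier at B3LYP-D3(BJ)/def2-TZVP; the class's median added gives a sum of 16.3 kcal/mol, 1.1 kcal/mol away: within the allowance. The 180 steps counted include this step.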